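`Br[c:5]1o[cH:9][cH:3][cH:2]1.COC(=O)[C:6](Cl)=[CH2:4]`

Two bonds have to be made: C5-C4 forms and C9-C6 forms. No bond has to be broken outright. Let me place the atoms. The furan is `Br[c:5]1o[cH:9][cH:3][cH:2]1`. C5 carries the bromine and is joined to the ring oxygen. C9 is the other carbon next to that oxygen. C2 and C3 lie between them. The alkene is `COC(=O)[C:6](Cl)=[CH2:4]`. C4 is its methylene end. C6 bears the chlorine and the ester group.

Now the bookkeeping of the drawn bonds. C5-C2 drops to a single bond. C3-C9 drops to a single bond. C4-C6 drops to a single bond. C2-C3 rises to a double bond. That leaves the product `COC(=O)[C@:6]1(Cl)[C@H:9]2O[C@:5](Br)([CH:2]=[CH:3]2)[CH2:4]1`, with the oxygen bridging C5 and C9. I commit to that connectivity: the brominated carbon meets the methylene end, and C9 meets the chlorinated carbon.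

At the saddle point the reacting atoms form a ring of six atoms, C5, C2, C3, C9, C6 and C4. Its shape is endo, with the ester carbonyl group s-cis to the reacting C4-C6 double bond.

Next, the geometries. The saddle point and the minima on both sides were optimised at B3LYP-D3(BJ)/def2-SVP. Every other level is a single point on those structures. Before any energy I fix my convention: the level is B3LYP-D3(BJ)/def2-SVP in the gas phase and the energies are given in electronic energy, unless something else is named; a barrier is counted from the separated molecules.

What is open? How high is the barrier at the geometry's own level? By how much does the number differ when another level is applied to the same structures? In which direction does each shift go?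

I take the shifts one level at a time, keeping the basis set at the start. As the calculation has it, set against B3LYP-D3(BJ)/def2-SVP, PBE0-D3(BJ)/def2-SVP//B3LYP-D3(BJ)/def2-SVP lowers the barrier, counted from the separated molecules, by 3.1 kcal/mol, both in electronic energy in the gas phase. Then I turn to the two levels with the other basis set. For the next one, set against B3LYP-D3(BJ)/def2-SVP, ωB97M-V/def2-TZVP//B3LYP-D3(BJ)/def2-SVP raises the barrier, counted from the separated molecules, by 4.1 kcal/mol, both in electronic energy in the gas phase. For the remaining one, set against B3LYP-D3(BJ)/def2-SVP, ωB97X-D/def2-TZVP//B3LYP-D3(BJ)/def2-SVP raises the barrier, counted from the separated molecules, by 7.2 kcal/mol, both in electronic energy in the gas phase.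

Now the barriers themselves, in the same order of levels. Computed for this saddle point, with the saddle point and the minima on both sides kept as optimised at B3LYP-D3(BJ)/def2-SVP, the barrier in electronic energy above the separated molecules in the gas phase comes to 14.0 kcal/mol at B3LYP-D3(BJ)/def2-SVP, 11.0 kcal/mol at PBE0-D3(BJ)/def2-SVP, 18.1 kcal/mol at ωB97M-V/def2-TZVP and 21.3 kcal/mol at ωB97X-D/def2-TZVP.

The reaction energies get their own pass. What does forming the bicyclic product yield at each level? The optimisation level gives a reaction energy in electronic energy between the separate, relaxed molecules of the two sides at B3LYP-D3(BJ)/def2-SVP in the gas phase that comes to -12.6 kcal/mol. The second level returns a reaction energy in electronic energy between the separate, relaxed molecules of the two sides at PBE0-D3(BJ)/def2-SVP//B3LYP-D3(BJ)/def2-SVP in the gas phase that comes to -20.6 kcal/mol. The third level yields a reaction energy in electronic energy between the separate, relaxed molecules of the two sides at ωB97M-V/def2-TZVP//B3LYP-D3(BJ)/def2-SVP in the gas phase that comes to -17.6 kcal/mol. From the fourth level comes a reaction energy in electronic energy between the separate, relaxed molecules of the two sides at ωB97X-D/def2-TZVP//B3LYP-D3(BJ)/def2-SVP in the gas phase that comes to -12.9 kcal/mol.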